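The reactant `C1=CC(c2ccccn2)C=C1` is a cyclopentadiene whose one saturated ring carbon carries two substituents: a hydrogen and a six-membered ring with one nitrogen atom, attached through the carbon next to that nitrogen. In the labelled reaction `c1ccc([C@H:3]2[CH:4]=[CH:9][CH:6]=[CH:5]2)nc1>>c1ccc([C:3]2=[CH:4][CH:9]=[CH:6][CH2:5]2)nc1`, that saturated carbon is C3 and its hydrogen is H3. C3 has two ring neighbours, C4 and C5, and each of them is the end of a carbon-carbon double bond: C4-C9 on one side, C6-C5 on the other. C9 and C6 complete the ring, joined to each other by a single bond as drawn. Each of the four carbons C4, C9, C6 and C5 carries one hydrogen in the reactant. The product `[CH:9]1=[CH:6][CH2:5][C:3](c2ccccn2)=[CH:4]1` has the same atoms in another arrangement. There C5 is the saturated ring carbon, with two hydrogens, one of them the former H3, while C3 keeps the nitrogen-bearing ring, has no hydrogen and belongs to the diene. H3 has therefore passed from C3 to C5, and these two carbons are direct neighbours in the ring. H3-C3 breaks and H3-C5 forms in the same step. The double bonds shift with the hydrogen: C3-C4 rises to a double bond, C9-C6 rises to a double bond, C4-C9 drops to a single bond and C6-C5 drops to a single bond. The five-membered ring itself stays intact on both sides, and the nitrogen-bearing ring takes part in none of these bond changes. The step is thus a hydrogen shift inside one molecule, and the diene unit ends up with the nitrogen-bearing ring on its terminal carbon C3. The question left is how high the barrier of this shift is.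

Energies are electronic, at B3LYP-D3(BJ)/def2-SVP; the barrier is counted from the minimum at the reactant end of the path; each number in a solvent rests on single points at the gas-phase geometries and is set against the gas phase; 0.5 kcal/mol or less counts as about the same. For this hydrogen shift, the calculation gives a barrier of 21.1 kcal/mol in the gas phase. For acetonitrile, the conductor-like model lowers the barrier by 0.2 kcal/mol; SMD lowers it by 0.9 kcal/mol: the first counts as about the same as in the gas phase. For toluene, the conductor-like model lowers the barrier by 0.1 kcal/mol; SMD lowers it by 0.6 kcal/mol: the first counts as about the same as in the gas phase. Between the two solvents in the conductor-like model the barrier differs by 0.1 kcal/mol, which counts as about the same. The charges are IAO charges. The named atoms are, as drawn, H3 and the ring carbons C3, C4, C9, C6 and C5, and the bonds that change at them are H3-C3, H3-C5, C3-C4, C9-C6, C4-C9 and C6-C5. At the transition state the named atoms bear 0.18 e more charge, signs aside, than at the reactant end of the path. Of every 100 steps computed alike whose named atoms bear over 0.10 e more charge, signs aside, at the transition state, acetonitrile in the conductor-like model lowers the barrier in 64, leaves it about the same in 20 and raises it in 16: this step is one of the 20 with about the same barrier; in SMD acetonitrile lowers this step's barrier.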